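`CC(C)[C@@]1(C)C[C@@:8]2(C)[N:9]=[CH:1][C@@H:2]1[N:5]=[N:4]2`

The bonds that have to go are C8-N4 and N5-C2, in `CC(C)[C@@]1(C)C[C@@:8]2(C)[N:9]=[CH:1][C@@H:2]1[N:5]=[N:4]2>>CC(C)[C@@]1(C)C[C:8](C)=[N:9][CH:1]=[CH:2]1.[N:5]#[N:4]`. Both are single bonds in the reactant, and the drawing shows no new link between atoms that start unbonded: whatever is made here is made from bonds already present. The reactant `CC(C)[C@@]1(C)C[C@@:8]2(C)[N:9]=[CH:1][C@@H:2]1[N:5]=[N:4]2` is a bicycle with two bridgehead carbons, C8 and C2, joined by three bridges of two atoms each. One bridge is the nitrogen pair N4 and N5, joined by a double bond, with N4 on C8 and N5 on C2. The second is N9 and C1, also joined by a double bond, with N9 on C8 and C1 on C2. The third is a methylene group on C8 and a quaternary carbon on C2. Any two bridges, along with the bridgeheads, make a six-membered ring. On the product side stand `CC1=NC=C[C@@](C)(C(C)C)C1`, a six-membered ring holding one nitrogen, and `N#N`.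

As drawn, from left to right, this step is a retro-Diels-Alder loss of dinitrogen from the bicyclic adduct of an azine and an alkene.

Now go round the atoms that take part. C8 carries a methyl group, and its other neighbours are N4, N9 and the methylene group. C2 carries one hydrogen, and its other neighbours are N5, C1 and the quaternary carbon. That quaternary carbon, right next to C2, bears a methyl group and an isopropyl group. C1 carries one hydrogen, and N4, N5 and N9 carry no substituent. The two carbons that give up a nitrogen are therefore unlike: C8 has no hydrogen on it, and C2 has one.

C8-N4 and N5-C2 break, and N4 and N5 leave as dinitrogen, where N4-N5 is a triple bond. In the ring that stays, C8-N9 rises to a double bond, C1-N9 drops to a single bond, and C2-C1 rises to a double bond. The ring of the product runs through C8, N9, C1, C2, the quaternary carbon and the methylene group. C8 and C2 are stereocentres in the reactant and are flat double-bond carbons in the product. The quaternary carbon keeps its methyl and isopropyl groups, and C8 keeps its methyl group.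

Energies are electronic, at B3LYP-D3(BJ)/def2-SVP in the gas phase, counted from the minimum at the reactant end of the path; how far a bond has come means the share made of its change in Wiberg bond order between the path's two ends. The barrier comes to 6.9 kcal/mol, the reaction energy to -37.1 kcal/mol. The saddle point in numbers: C8-N4 1.80 Å (bond order 0.57) and N5-C2 1.85 Å (bond order 0.57). 38%: so far, on the mean, the two breaking bonds have come at the saddle point; over 376 steps of the class, computed alike, the median is 39%, and the middle eight tenths run from 36% to 42%: this step lies inside that span. Up to a reaction energy of -35.3 kcal/mol, their median, these steps make up the more downhill half, with saddle points at a median of 38%; the other half at 39%: within a point of each other: in this class the two halves do not part; this step is of the more downhill half. Its class beside two others computed alike, in the order of their median reaction energies; each gives that median and the median of how far the bonds have come at the saddle points: this step's class, 376 steps: -35.3 kcal/mol, 39%; a 1,3-dipolar cycloaddition of a diazo compound to a carbonyl group, 71 steps: -10.6 kcal/mol, 42%; a 1,3-dipolar cycloaddition of a nitrone to a carbonyl group, 35 steps: -6.6 kcal/mol, 47%. Eight of ten or more of the steps of this step's class keep within 3 points of its median; allow for as much on a next step of the class.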